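Notes on one step, starting with what is bonded to what in the drawn reaction: `O=[S@:7]1[O:4][CH2:6][CH:8]=[CH:9][C@H:2]1c1ccc(Br)cc1>>O=[S:7]=[O:4].Brc1ccc(/[CH:2]=[CH:9]/[CH:8]=[CH2:6])cc1`. The step drawn here, read from left to right, is a retro-hetero-Diels-Alder loss of sulfur dioxide from a sultine to a diene. Start with the reactant. It is a six-membered ring of four carbons, one sulfur and one oxygen, and going round it reads S7, O4, C6, C8, C9, C2, then back to S7. C2 carries a hydrogen and a para-bromophenyl group, and it is bonded to S7 on one side and to C9 on the other. S7 carries a doubly bonded oxygen outside the ring, plus a single bond to O4. C6 is a methylene group sitting between O4 and C8. C8 and C9 each carry one hydrogen and share the one carbon-carbon double bond of the ring. C2 and S7 are both drawn with defined stereochemistry. The aryl ring and its bromine take no part in the changes as drawn, and the bond from C2 to that ring stays. Now the bonds. Two bonds break: C2-S7 and C6-O4. They flank O4-S7, so the ring opens in two places and one molecule becomes two. The other four ring bonds all change order: O4-S7 rises to a double bond, C2-C9 rises to a double bond, C8-C6 rises to a double bond, and C9-C8 drops to a single bond. What is new on the right: S7 now bears two doubly bonded oxygens, O4 being one of them, and the four carbons form an open chain with an aryl group and a hydrogen on C2, a terminal methylene at C6, and C2-C9 drawn as the E double bond. Counted from the reactant at its lowest located minimum: electronic energies, gas phase, geometries from B3LYP-D3(BJ)/def2-SVP throughout. The barrier of this step: 18.4 kcal/mol at B3LYP-D3(BJ)/def2-SVP; 13.8 kcal/mol at B3LYP-D3(BJ)/def2-TZVP; the move, -4.6 kcal/mol. Of its class 82 steps are computed alike: for them that move has a median of -4.6 kcal/mol, and eight of ten lie between -5.3 kcal/mol and -3.2 kcal/mol: this step lies inside that span. The barrier at B3LYP-D3(BJ)/def2-SVP with the class's median added came within 1.4 kcal/mol of the barrier at B3LYP-D3(BJ)/def2-TZVP in eight of ten or more of these steps: allow for as much on a next step of the class. For this step too the sum came within the allowance: 13.8 kcal/mol, 0.0 kcal/mol from its barrier at B3LYP-D3(BJ)/def2-TZVP; taken as it is, the barrier at B3LYP-D3(BJ)/def2-SVP misses that at B3LYP-D3(BJ)/def2-TZVP by 4.6 kcal/mol; this step is itself among the 82 steps counted.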